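`F/[CH:6]=[CH:8]/[CH:7]=[CH2:5].O=C1CCC[C:9](Cl)=[CH:2]1`

Two new bonds have to be made: C5-C9 forms and C6-C2 forms. They join the diene `F/[CH:6]=[CH:8]/[CH:7]=[CH2:5]` to the chloro-substituted enone `O=C1CCC[C:9](Cl)=[CH:2]1`, and nothing is cleaved outright.

What happens to the bonds in between? As drawn, C5-C7 drops to a single bond, C8-C6 drops to a single bond and C9-C2 drops to a single bond, while C7-C8 rises to a double bond. The outcome is `O=C1CCC[C@@:9]2(Cl)[CH2:5][CH:7]=[CH:8][C@H:6](F)[C@@H:2]12`, in which C9 still carries the chlorine and C6 the fluorine.

What does the saddle point look like? The reacting atoms form a ring of six atoms there, and the arrangement is exo.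

Where do the geometries come from? The saddle point and the minima on both sides were optimised at B3LYP-D3(BJ)/def2-SVP, and every other level enters as a single point on those structures. The convention for all energies is this: the level is B3LYP-D3(BJ)/def2-SVP in the gas phase and the energies are given in electronic energy, unless something else is named; a barrier is counted from the separated molecules.

A barrier is always a barrier at some level. How does the number for this one saddle point differ once another level is applied to the same set of structures? Two levels are at hand, sharing a functional and differing in basis set.

Take the one that keeps the basis set of the optimisation. The calculation finds that, in electronic energy in the gas phase, the change from B3LYP-D3(BJ)/def2-SVP to ωB97X-D/def2-SVP//B3LYP-D3(BJ)/def2-SVP raises the barrier, counted from the separated molecules, by 4.5 kcal/mol.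

Then the other basis set. Here, in electronic energy in the gas phase, the change from B3LYP-D3(BJ)/def2-SVP to ωB97X-D/6-311+G(d,p)//B3LYP-D3(BJ)/def2-SVP raises the barrier, counted from the separated molecules, by 6.8 kcal/mol.

How high are the barriers themselves? At the geometry's own level the approach of the two molecules costs an 18.6 kcal/mol barrier in electronic energy above the separated molecules at B3LYP-D3(BJ)/def2-SVP in the gas phase.

The single point with the same basis set yields a 23.1 kcal/mol barrier in electronic energy above the separated molecules at ωB97X-D/def2-SVP//B3LYP-D3(BJ)/def2-SVP in the gas phase.

For the remaining level the computed value is a 25.4 kcal/mol barrier in electronic energy above the separated molecules at ωB97X-D/6-311+G(d,p)//B3LYP-D3(BJ)/def2-SVP in the gas phase.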